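Seeing a three-membered ring with two double bonds packed into it, the forecaster thought at once of ring opening. The step on the page is `C[CH3:8].O[C:3]1=[C:4]=[CH:5]1>>C[CH2:8][CH:3](O)[C:4]#[CH:5]`. To fix the names, partner A is `C[CH3:8]`, which bears H8 and C8, and partner B is `O[C:3]1=[C:4]=[CH:5]1`, which bears C3, C4 and C5. As drawn, four bonds change hands: H8-C3 forms and C8-C3 forms, while C8-H8 breaks and C3-C5 breaks. C3 carries the hydroxy group throughout, the C3-C4 double bond drops to a single bond, and C4 and C5 end up as the alkyne of the product `C#CC(O)CC`.

The forecaster reasoned that the small ring would be eager to open. It pictured C4 and C5 relaxing into a linear alkyne, and it pictured C3 being left as a carbene-like carbon. That carbon was expected to push into a carbon-hydrogen bond of the alkane, taking up the hydrogen and the carbon in the same step. The forecaster argued that the oxygen lone pair next to C3 would calm this carbon down and make the insertion less eager. It thought that the alkane would offer a plain primary bond with no help from any neighbour. Against this, the forecaster judged that the opening of the ring should pay for a good part of the climb. Weighing the two, it expected a barrier of middling height.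

On geometry, the forecaster reasoned that the ring bond should give way ahead of everything else and would be stretched to the point of being essentially gone at the top of the hill. The new carbon-carbon bond was expected to be still long there, since the forecaster thought that such insertions go in hydrogen-first, with the two carbons kept apart. With one change advanced and the other hardly started, the forecaster concluded that the transition state would lie in the middle of the path.

Now to the computed saddle point, beginning with the ring. In the starting ring the optimised structure has a C3-C5 distance of 1.33 Å at the reactant end of the path, and at the top of the path the same pair of atoms shows a C3-C5 distance of 1.47 Å at the transition state. For this ring bond, the forecast of 1.95 Å for C3-C5 came out 0.48 Å too long. The next distance to look at is the one between the two carbons that are to be joined. The saddle point has a C8-C3 distance of 2.02 Å, on its way to a C8-C3 distance of 1.54 Å at the product end of the path. The blind forecast of 2.40 Å for C8-C3 at the transition state came out 0.38 Å too long.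

The hydrogen is the remaining actor. At the saddle point it sits between its two carbons with a C8-H8 distance of 1.42 Å and an H8-C3 distance of 1.18 Å. The vibration that carries the system over the top is a single imaginary frequency of 1088i cm-1, and within it C8-H8 makes up 81% of the stretching of the four forming and breaking bonds in the imaginary mode.

How far has each bond come in terms of bonding? A word on terms is needed: by bond order is meant the Wiberg bond order in the IAO basis, by charge the IAO charge, at B3LYP-D3(BJ)/def2-SVP. For the two bonds to hydrogen, C8-H8 has covered 69% of the way to its product bond order at the transition state, and H8-C3 has covered 62% of the way to its product bond order. For the two carbon-carbon bonds, C8-C3 has covered 40% of the way to its product bond order, and C3-C5 has covered 36% of the way to its product bond order. The guess that the ring bond would give way ahead of everything else did not hold. Following the whole course, along the path C3-C5 lags behind C8-H8, and the path runs in two stages through a single transition state, with no minimum between them. Electrons move between the molecules as well: partner A has given up 0.39 e of charge at the transition state. Over all four bonds, the four forming and breaking bonds have made 52% of their change in bond order on average at the transition state. As to where the saddle point lies, the blind forecast that the transition state would be central holds: the transition state is central.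

That leaves the height of the hill. For what follows, energies are given in electronic energy at ωB97M-V/def2-TZVP//B3LYP-D3(BJ)/def2-SVP in the gas phase, unless something else is named, and a barrier is counted from the separated molecules. The climb comes out as a 56.6 kcal/mol barrier in electronic energy above the separated molecules at ωB97M-V/def2-TZVP//B3LYP-D3(BJ)/def2-SVP in the gas phase. Set against that figure, the blind forecast of 22.0 kcal/mol for the barrier in electronic energy above the separated molecules at ωB97M-V/def2-TZVP//B3LYP-D3(BJ)/def2-SVP in the gas phase came out 34.6 kcal/mol too low.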